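`C[B:4](C)[C@H:5]1[CH:6]=[CH:1][CH:9]=[C:7]1c1ccc(Br)cc1`

On C5 sits a dimethylboryl group, its boron labelled B4, and C5 also bears a hydrogen. On C7, the ring neighbour of C5, sits a bromophenyl group with the bromine para to the ring bond. C7 bears no hydrogen. The reaction as drawn is `C[B:4](C)[C@H:5]1[CH:6]=[CH:1][CH:9]=[C:7]1c1ccc(Br)cc1>>C[B:4](C)[C@@:7]1(c2ccc(Br)cc2)[CH:5]=[CH:6][CH:1]=[CH:9]1`.

As drawn, from left to right, this step is a [1,5]-sigmatropic shift of a boryl group around a cyclopentadiene ring.

What is the reactant? It has a five-membered ring of carbon atoms with two double bonds, and the boron stands outside that ring. The ring runs C5, C6, C1, C9, C7, with C7 bonded back to C5. C1-C6 and C7-C9 are the double bonds, and C5-C6 and C9-C1 are single. C5 is the one saturated ring atom, with four different groups on it, and it is drawn as a stereocentre. C6, C1 and C9 each bear one hydrogen on both sides of the arrow. B4 bears two methyl groups and C5: three carbons, with no fourth group drawn on it.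

Which bonds change at the boron? B4-C5 breaks and B4-C7 forms. The two methyl groups stay on B4. Nothing changes in the bromophenyl group, which stays on C7.

And in the ring? C5-C6 rises to a double bond, and C9-C1 rises to a double bond. C7-C9 drops to a single bond, and C1-C6 drops to a single bond.

What is new in the product? `C[B:4](C)[C:7]1(c2ccc(Br)cc2)[CH:5]=[CH:6][CH:1]=[CH:9]1` is again a cyclopentadiene, and its saturated ring atom is now C7, which bears B4 and the bromophenyl group. C5 bears its hydrogen and is now a doubly bonded ring carbon.

Counted from the reactant at its lowest located minimum; in this class one molecule passes through the saddle point; all at B3LYP-D3(BJ)/def2-SVP, geometries and harmonic frequencies too, as an ideal gas at 298.15 K and 1 atm. The Gibbs free energy of activation is the electronic barrier plus the changes in zero-point energy and thermal enthalpy, plus the entropy term, which is minus the temperature times the change in entropy. 9.7 kcal/mol in electronic energy, 10.9 kcal/mol in free energy: a correction of +1.2 kcal/mol. One molecule keeps its translation and nearly all its rotation: the entropy term alone comes to +1.9 kcal/mol. Four in five of 46 counted reactions of the class show a correction from +0.3 kcal/mol to +1.2 kcal/mol, median +0.8 kcal/mol; here it lies at the upper end of that range. Adding 0.8 kcal/mol to the electronic barrier of each of these reactions gave the one in free energy to within 0.5 kcal/mol in at least four cases in five: the margin to keep. 9.7 kcal/mol plus 0.8 kcal/mol makes 10.5 kcal/mol; computed: 10.9 kcal/mol; the gap, 0.4 kcal/mol, lies inside the margin.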